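`CC(C)(C)[C@@H:6]1[CH2:3][C:4](=O)[O:2]1`

The bonds to look at are C3-C4, C6-O2, C3-C6 and O2-C4, all four of them in the ring of this reaction: `CC(C)(C)[C@@H:6]1[CH2:3][C:4](=O)[O:2]1>>CC(C)(C)[CH:6]=[CH2:3].O=[C:4]=[O:2]`. As drawn, from left to right, this step is a loss of carbon dioxide from a beta-lactone ([2+2] cycloreversion to an alkene).

The reactant is one neutral molecule, a ring of four atoms with no formal charge anywhere on it. Going round the ring, C6 is joined to C3, C3 to C4, C4 to O2, and O2 to C6. C6 is the substituted ring carbon: it carries a tert-butyl group and one hydrogen, and it is the one stereocentre of the molecule. The tert-butyl group is a quaternary carbon with three methyl groups. C3 is a plain methylene, with two hydrogens and no substituent. C4 is the carbonyl carbon of the lactone, with a double bond to an oxygen that stands outside the ring. O2 is the ring oxygen, bound to the carbonyl carbon C4 on one side and to C6, the carbon with the tert-butyl group, on the other.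

Two bonds break, C3-C4 and C6-O2. They lie opposite each other in the ring, so the ring opens into two fragments of two atoms each: C3 stays with C6, and O2 stays with C4. C3-C6 rises to a double bond, and the alkene carries the tert-butyl group and one hydrogen on C6 and two hydrogens on C3, with C6 no longer a stereocentre. O2-C4 rises to a double bond, and C4 now bears two doubly bound oxygens as carbon dioxide. No hydrogen changes its atom.

The geometries come from B3LYP-D3(BJ)/def2-SVP; the barriers, electronic energies in the gas phase, count from the reactant at its lowest located minimum. 41.4 kcal/mol at M06-2X/def2-TZVP, 40.8 kcal/mol at ωB97M-V/def2-TZVP: this step's barrier moves by -0.6 kcal/mol between the two. The 166 steps of its class computed alike show -0.6 kcal/mol in the median for that change, eight of ten between -1.2 kcal/mol and 0.0 kcal/mol: this step lies inside that span. Add the class's median to a barrier at M06-2X/def2-TZVP: in eight of ten or more of these steps the sum lay within 0.6 kcal/mol of the barrier at ωB97M-V/def2-TZVP; on a next step of the class allow for as much. For this step too the sum came within the allowance: 40.8 kcal/mol, 0.0 kcal/mol from its barrier at ωB97M-V/def2-TZVP.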